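The forecaster's first thought went to the charges in this drawing: `C(=O)(c1ncn2c1[n:5][n:9]n(c2=O)CCN(c1ccc(cc1)Cl)C(=O)OC(C)(C)C)N.C[CH2:7][Br:6]>>C(C)(C)(OC(=O)N(c1ccc(Cl)cc1)CCn1[n:9][n+:5]([CH2:7]C)c2n(cnc2C(=O)N)c1=O)C.[Br-:6]`. It reasoned that two neutral partners would become an ion pair. The forecaster argued that only the attraction between the ring cation and the departing bromide would offset the separating charges.

The drawing shows a substitution of halide by a pyridine-type nitrogen.

As drawn, N5 is a ring atom bonded to N9 and to a ring carbon, and C7 is the methylene carbon of the bromoethane, bonded to Br6. N5-C7 forms and C7-Br6 breaks. In the product N5 bears the ethyl group and a positive charge, and bromide is an ion of its own. Three things need a number: the height of the barrier, and the lengths of N5-C7 and C7-Br6 at the saddle.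

What would a reader of the structures say to each? The forecaster judged N5 a poor nucleophile in an electron-deficient ring. It thought the lone pair of N5 was held tightly, and it reasoned that a positive charge would sit badly on that ring. The methyl group on C7 should add a penalty of its own. The forecaster concluded that the barrier would stand well above that of an ordinary pyridine-like nucleophile. It reasoned that an endothermic step with a weak nucleophile should have a late transition state. C7-Br6 should be stretched far beyond its normal length, and the forecaster expected N5-C7 to be fairly advanced but clearly longer than a finished bond.

How high, then, is the climb? OrbMol v2 (a neural network potential) yielded the energies and geometries. The measure is gas-phase free energy (Grimme's treatment of low modes, 298 K, 1 atm), from the partners' complex, unless said otherwise. For this step the computation gives a barrier of 44.8 kcal/mol. The blind guess of 37.0 kcal/mol for the barrier was 7.8 kcal/mol too low. One initial conformer underlies the barrier.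

How far has each bond come at the saddle point? GFN2-xTB provided the Wiberg bond orders and the charges. The computed structure shows an N5-C7 bond order of 0.48 at the saddle beside a C7-Br6 bond order of 0.29. The ring itself shows an N9-N5 bond order of 1.47.

What of the distances? Take the bond that breaks. The calculation returns C7-Br6 measuring 1.96 Å at the path's reactant end, and the saddle point shows a C7-Br6 distance of 2.74 Å at the saddle. The guess of 2.60 Å for C7-Br6 was 0.14 Å too short.

The bond that forms is the remaining question. The computed geometry has N5-C7 measuring 1.90 Å in the transition structure, set beside an N5-C7 length of 1.48 Å at the path's end. The blind guess of 1.95 Å for N5-C7 at the transition state was 0.05 Å too long. The potential was trained to match ωB97M-V with def2-TZVPD.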